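The 2-pyridyl member: `O=[c:9]1[o:4][n:7][c:2](-[c:5]2ccccn2)[o:6]1>>O=[C:9]=[O:4].c1cc[c:5]([N:7]=[C:2]=[O:6])nc1`. The 4-(methoxycarbonyl)phenyl member: `COC(=O)c1cc[c:5](-[c:2]2[n:7][o:4][c:9](=O)[o:6]2)cc1>>COC(=O)c1cc[c:5]([N:7]=[C:2]=[O:6])cc1.O=[C:9]=[O:4]`. One class holds both reactions shown: taken from left to right as drawn, either one is a loss of carbon dioxide from a dioxazolone to an isocyanate (the Lossen type).

The two structures differ in one group, the one on C2: a 2-pyridyl group in the 2-pyridyl member and a 4-(methoxycarbonyl)phenyl group in the 4-(methoxycarbonyl)phenyl member. The left-hand side of each reaction is a single molecule, a dioxazolone with a five-membered ring. That ring runs from C2 through N7, O4 and C9 to O6 and back to C2, and C9 carries an exocyclic oxygen. The right-hand side holds two molecules: carbon dioxide, made up of C9, O4 and the exocyclic oxygen, and an isocyanate, in which N7 is bonded to C2 and C2 to O6. In both members one new bond appears, C5-N7, and three are gone: C5-C2, N7-O4 and C9-O6. C2-O6 rises to a double bond, and so does O4-C9. C5 is the ring atom through which the changed group is attached, to C2 on the left-hand side and to N7 on the right-hand side, so the group sits on an atom whose bonds change and contains such an atom itself. In the 2-pyridyl member the ring nitrogen is bonded directly to C5, next to the changing bonds. In the 4-(methoxycarbonyl)phenyl member the ester group stands on the ring carbon opposite C5, further off.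

The reaction energies compared are electronic ones, from the single level B3LYP-D3(BJ)/def2-SVP; one definition serves both members: right-hand side less left-hand side, taken between the separate, relaxed molecules of the two sides; the four numbers rest on the structures optimised in the gas phase; lower means further towards the negative; at 1.0 kcal/mol or less apart, two reaction energies are too close to call. The reaction energies in the gas phase are -47.1 kcal/mol (the 2-pyridyl member) and -42.1 kcal/mol (the 4-(methoxycarbonyl)phenyl member); the 2-pyridyl member's reaction energy is the lower of the two, by 5.0 kcal/mol. Taken in a conductor-like polarizable continuum model of acetonitrile, the reaction energy is -44.9 kcal/mol in the 2-pyridyl member's case and -41.5 kcal/mol in the 4-(methoxycarbonyl)phenyl member's: the 2-pyridyl member is lower in reaction energy by 3.4 kcal/mol. Subtracting the 2-pyridyl member's reaction energy from the 4-(methoxycarbonyl)phenyl member's gives the energy of a formal exchange: the 4-(methoxycarbonyl)phenyl member's reaction forwards, the 2-pyridyl member's backwards. Between the gas phase and the conductor-like model of acetonitrile the shifts in reaction energy are +2.2 kcal/mol for the 2-pyridyl member, +0.6 kcal/mol for the 4-(methoxycarbonyl)phenyl member; the difference was +5.0 kcal/mol and becomes +3.4 kcal/mol: a change of 1.6 kcal/mol. For this class the count runs over 269 pairs, which draw on 190 reactions: a pair's difference changes by a median of 0.2 kcal/mol, against 1.1 kcal/mol for a reaction energy alone, both as sizes; in eight pairs out of ten the change is 0.5 kcal/mol or less; for the 104 pairs that can be ranked in the gas phase, the ranking in the conductor-like model of acetonitrile is the same in 96, reversed in none and too close to call in 8; the pairs counted for the class include this pair. For one more pair from the class, the difference in the gas phase is kept as the estimate in the conductor-like model of acetonitrile, with 0.5 kcal/mol either way covering eight cases out of ten; the ranking is kept in 96 of 104 ranked pairs; a difference changes by 0.2 kcal/mol in the median, a reaction energy on its own shifts by 1.1 kcal/mol: at least twice as much; what is measured is the change of medium, not the error of the continuum model. Carried over unchanged, this pair's difference would be off by 1.6 kcal/mol, outside the 0.5 kcal/mol allowed; in the gas phase as in the conductor-like model of acetonitrile, the lower reaction energy belongs to the 2-pyridyl member.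

How often such an estimate holds was counted on some computed cases of the class; for further cases it may hold less often.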